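`[H]/N=[C:1](\OC)[C:7](=[O:9])[NH:3]N`

Three bonds carry this step: N3-C1 forms, C7-C1 breaks and N3-C7 breaks. In the reactant `[H]/N=[C:1](\OC)[C:7](=[O:9])[NH:3]N` the carbonyl carbon C7 stands between C1 and N3. On the product side C7 is found with O9 as carbon monoxide, and N3 is bonded to C1 directly, as in `[H]/N=[C:1](\OC)[NH:3]N`. At the saddle point the reacting atoms C1, C7 and N3 form a ring of three atoms.

The one change sits on N3, an atom that receives one bond and gives up another. In the amino member N3 bears an amino group. In the hydroxy member, `[H]/N=[C:1](\OC)[C:7](=[O:9])[NH:3]O`, it bears a hydroxy group, and everything else is kept. What does this swap do to the barrier? Which of the three bonds at the saddle point feels it, and where does the charge sit?

For the energies, energies are given in electronic energy at B3LYP-D3/TZVP in the gas phase, unless something else is named, and a barrier is counted from the reactant as the data set optimised it on its own. The energies are the RGD1 data set's own, at B3LYP-D3/TZVP; the set assigned each saddle point to its reaction with a trained classifier and reports no path followed from any of them at a DFT level; bond orders and charges are ours, at B3LYP-D3(BJ)/def2-SVP on the data set's geometries. The calculation gives the effect of the swap directly: going from the amino member to the hydroxy member lowers the barrier in electronic energy at B3LYP-D3/TZVP in the gas phase (above the reactant as the data set optimised it on its own) by 2.9 kcal/mol, from 87.2 kcal/mol to 84.3 kcal/mol. On where the step comes out, the calculation finds that the reaction energy in electronic energy at B3LYP-D3/TZVP in the gas phase (between the molecules of the two sides, each as the data set optimised it on its own) for the amino member, 13.8 kcal/mol, and that for the hydroxy member, 13.4 kcal/mol, are about the same.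

Now the two saddle points, one bond after another; by bond order is meant the Wiberg bond order in the IAO basis, by charge the IAO charge, at B3LYP-D3(BJ)/def2-SVP on the data set's geometries. N3 bears the varied group. The bond to ask about at once is N3-C7, which breaks. For it the calculation finds that the share of its change in bond order that N3-C7 has made at the transition state of the amino member, 44%, is larger than that at the transition state of the hydroxy member, 28%. The other breaking bond, C7-C1, holds the same carbonyl carbon from the other side, and here the calculation finds that the share of its change in bond order that C7-C1 has made at the transition state of the hydroxy member, 51%, is larger than that at the transition state of the amino member, 32%. For the forming bond N3-C1, and for C1 itself, the two members are about the same in the share of its change in bond order that N3-C1 has made and the charge on C1, all at the transition state. Within the hydroxy member the calculation adds that at the transition state of the hydroxy member, C7-C1 and N3-C1 are about equally far along. As to position, the transition state is central in both members.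

Then the charges on the two atoms that part company. On the nitrogen, the charge on N3 at the transition state of the hydroxy member, -0.06 e, is more positive than that at the transition state of the amino member, -0.20 e. On the departing carbon, the charge on C7 at the transition state of the amino member, 0.26 e, is more positive than that at the transition state of the hydroxy member, 0.16 e.

Which of these quantities goes with the barrier in the two members?

In this pair the lower barrier in electronic energy at B3LYP-D3/TZVP in the gas phase goes with the larger share of its change in bond order that C7-C1 has made at the transition state.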